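Every bond stays in place on both sides of this step. The atoms keep their partners, and only the shape can change. I start with the drawing: `O=C(O)c1c(=O)c2cc(c(cc2[nH]c1)N1CC[N:3](CC1)[C@@H:9]1[O:4][C@H:10]([CH2:11][OH:5])[C@H:2]([C@@H:8]([C@H:12]1[OH:6])[OH:7])[OH:1])F`.

No bond forms or breaks: this is a tetrahydropyran ring leaving its chair. I walk round it: C9-C12-C8-C2-C10-O4. O4 is the ring oxygen, bonded to C9 and C10. C9 carries N3, a nitrogen of a piperazine ring, and that ring leads on to a fluorinated quinolone core with its carboxylic acid. O6, O7 and O1 are hydroxyl oxygens on C12, C8 and C2. C10 carries C11, a hydroxymethyl arm whose hydroxyl hydrogen is H5.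

OrbMol v2 (a neural network potential) supplied the structures and energies. I begin with the groups on the ring. N3 on C9 is equatorial, O6 on C12 is equatorial, O7 on C8 is equatorial, O1 on C2 is equatorial and C11 on C10 is equatorial in the starting chair.

What shape does the ring reach? How far does H5 travel toward N3? The arm on C10 and N3 on C9 sit on either side of O4, and I watch that pair.

The two minima are a chair and a boat-like form. The total pucker of the ring goes from 0.56 Å in the chair to 0.53 Å in the transition state and to 0.71 Å in the boat-like form. In the chair the distance H5···N3 is 4.0 Å, at the transition state 2.8 Å, in the boat-like form 1.9 Å.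

The potential was built to copy ωB97M-V/def2-TZVPD. Now I turn to the energies. The zero is the starting form, in gas-phase electronic energy. The chair climbs a barrier of 4.3 kcal/mol. The path was traced from a single initial conformer. Counted from the start, the final form is 1.8 kcal/mol lower. The boat-like form faces a barrier of 6.1 kcal/mol for the way back. This is the first leg of a ring inversion; the way on to the other chair was not computed.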